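Notes to self, starting from the drawing: `O=[N+]([O-])/[CH:4]=[CH:6]/[CH:8]=[CH:3]/CCC[CH:1]=[CH2:7]>>O=[N+]([O-])[C@H:4]1[CH2:7][C@@H:1]2CCC[C@H:3]2[CH:8]=[CH:6]1`. On the left a nitro group sits on C4, at one end of the four-carbon chain C4, C6, C8, C3, which has double bonds at C4-C6 and C3-C8. C3 carries a three-carbon tether that ends at C1, and C1 is doubly bonded to the methylene end C7. On the right C3-C1 forms and C4-C7 forms. C1-C7, C3-C8 and C6-C4 each drop to a single bond, and C8-C6 rises to a double bond. The product as drawn holds a six-membered ring fused to a five-membered ring.

The step drawn here, read from left to right, is an intramolecular Diels-Alder reaction.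

The forecaster reasoned that the nitro group would make this diene electron-poor. A pairing with an unactivated terminal alkene should be only modestly activated. The forecaster thought the short tether would hold the reacting ends close. It expected a barrier somewhat below that of an unactivated intermolecular case. The forecaster reasoned that two pi bonds would turn into two sigma bonds and that two rings would appear. It expected the lost nitro conjugation to temper that gain, with the reaction still strongly downhill.

Now the energies. Unless the sentence names something else, read every energy as electronic energy at ωB97M-V/def2-TZVP on geometries from B3LYP-D3(BJ)/def2-SVP in the gas phase and every barrier as measured from the reactant at its lowest located minimum. The calculation finds a barrier of 26.6 kcal/mol above the reactant at its lowest located minimum, in electronic energy at ωB97M-V/def2-TZVP//B3LYP-D3(BJ)/def2-SVP in the gas phase. For the climb, the blind forecast of 25.0 kcal/mol for the barrier in electronic energy above the reactant at its lowest located minimum at ωB97M-V/def2-TZVP//B3LYP-D3(BJ)/def2-SVP in the gas phase turned out 1.6 kcal/mol too low, which counts as a hit.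

What does the same saddle point look like in other kinds of energy? With the zero-point term included, the barrier stands at a barrier of 27.5 kcal/mol above the reactant at its lowest located minimum, in electronic energy with zero-point energy at ωB97M-V/def2-TZVP//B3LYP-D3(BJ)/def2-SVP in the gas phase.

The enthalpy of activation is the difference in enthalpy between the saddle point and the reactant. Here that comes to a barrier of 26.2 kcal/mol above the reactant at its lowest located minimum, in enthalpy at ωB97M-V/def2-TZVP//B3LYP-D3(BJ)/def2-SVP in the gas phase.

Free energy is next, and the harmonic treatment gives a barrier of 30.5 kcal/mol above the reactant at its lowest located minimum, in free energy (harmonic, 1 atm) at ωB97M-V/def2-TZVP//B3LYP-D3(BJ)/def2-SVP in the gas phase. The low-mode treatment with the changed standard state brings a barrier of 29.5 kcal/mol above the reactant at its lowest located minimum, in free energy (low modes after Grimme, 1 M) at ωB97M-V/def2-TZVP//B3LYP-D3(BJ)/def2-SVP in the gas phase.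

Now the functionals, with the structures kept fixed: one set of structures, the saddle point and the minima on both sides as optimised at B3LYP-D3(BJ)/def2-SVP, gives a barrier in electronic energy above the reactant at its lowest located minimum in the gas phase of 22.2 kcal/mol at B3LYP-D3(BJ)/def2-SVP, 27.8 kcal/mol at B3LYP/6-31G(d), 23.7 kcal/mol at M06-2X/6-31G(d), 25.5 kcal/mol at ωB97X-D/def2-SVP and 26.6 kcal/mol at ωB97M-V/def2-TZVP.

Where does the step lead? The path ends on a reaction energy that comes to -39.4 kcal/mol between the minima at the two ends of the path, in electronic energy at ωB97M-V/def2-TZVP//B3LYP-D3(BJ)/def2-SVP in the gas phase. The calculation also has a reaction energy that comes to -35.5 kcal/mol between the reactant and the product, each at its lowest located minimum, in electronic energy at ωB97M-V/def2-TZVP//B3LYP-D3(BJ)/def2-SVP in the gas phase. The blind forecast of -38.0 kcal/mol for the reaction energy in electronic energy between the reactant and the product, each at its lowest located minimum at ωB97M-V/def2-TZVP//B3LYP-D3(BJ)/def2-SVP in the gas phase turned out 2.5 kcal/mol too low.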